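`C[C:1](=[S:9])[O:7][c:4]1cccc(-c2c(F)c(F)c(F)c(F)c2F)c1`

A: Take C4-S9 and C4-O7 in `C[C:1](=[S:9])[O:7][c:4]1cccc(-c2c(F)c(F)c(F)c(F)c2F)c1>>C[C:1]([S:9][c:4]1cccc(-c2c(F)c(F)c(F)c(F)c2F)c1)=[O:7]`: C4-S9 forms and C4-O7 breaks.

B: That moves the ring carbon C4 from O7 to S9. What happens at C1?

A: C1 stays bonded to both O7 and S9 and to its methyl group. O7-C1 rises to a double bond, and C1-S9 drops to a single bond. The ring with five fluorines is drawn alike on both sides, and it stands meta to C4.

B: What do we call this step?

A: As drawn, from left to right, this step is a 1,3 shift of an aryl group from oxygen to sulfur in O-aryl thiono compounds.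

B: Then the open questions. How high is the saddle point above the reactant? If one saddle point carries several barriers, where does each stand, kind of energy by kind of energy? And where does the path end?

A: The convention comes first. Here the level is ωB97M-V/def2-TZVP//B3LYP-D3(BJ)/def2-SVP in the gas phase, energies are told in electronic energy and a barrier is measured from the reactant at its lowest located minimum, save where something else is named.

B: So, the bare electronic energy?

A: The calculation finds a barrier that comes to 43.4 kcal/mol above the reactant at its lowest located minimum, in electronic energy at ωB97M-V/def2-TZVP//B3LYP-D3(BJ)/def2-SVP in the gas phase.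

B: What comes with the zero-point term?

A: With that term, the step has a barrier that comes to 41.7 kcal/mol above the reactant at its lowest located minimum, in electronic energy with zero-point energy at ωB97M-V/def2-TZVP//B3LYP-D3(BJ)/def2-SVP in the gas phase.

B: And the enthalpy?

A: The step then carries a barrier that comes to 41.7 kcal/mol above the reactant at its lowest located minimum, in enthalpy at ωB97M-V/def2-TZVP//B3LYP-D3(BJ)/def2-SVP in the gas phase.

B: Now free energy, with every mode harmonic.

A: That treatment leaves a barrier that comes to 41.2 kcal/mol above the reactant at its lowest located minimum, in free energy (harmonic, 1 atm) at ωB97M-V/def2-TZVP//B3LYP-D3(BJ)/def2-SVP in the gas phase.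

B: How does the treatment of the low modes enter?

A: Handled after Grimme, they give a barrier that comes to 41.4 kcal/mol above the reactant at its lowest located minimum, in free energy (low modes after Grimme, 1 atm) at ωB97M-V/def2-TZVP//B3LYP-D3(BJ)/def2-SVP in the gas phase.

B: One setting remains, the standard state. What is it?

A: The standard state of a free energy for dissolved species is the fixed molar concentration at which each species is counted.

B: Then take the molar state with harmonic modes.

A: There the step has a barrier that comes to 41.2 kcal/mol above the reactant at its lowest located minimum, in free energy (harmonic, 1 M) at ωB97M-V/def2-TZVP//B3LYP-D3(BJ)/def2-SVP in the gas phase.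

B: And with the low modes after Grimme?

A: There the calculation places a barrier that comes to 41.4 kcal/mol above the reactant at its lowest located minimum, in free energy (low modes after Grimme, 1 M) at ωB97M-V/def2-TZVP//B3LYP-D3(BJ)/def2-SVP in the gas phase.

B: Where does the step lead?

A: The step has a reaction energy that comes to -11.0 kcal/mol between the minima at the two ends of the path, in electronic energy at B3LYP-D3(BJ)/def2-SVP in the gas phase. The path shows a reaction energy that comes to -12.0 kcal/mol between the minima at the two ends of the path, in electronic energy at ωB97M-V/def2-TZVP//B3LYP-D3(BJ)/def2-SVP in the gas phase.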